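`C=C(C)/[C:6](N)=[CH:3]/[NH2:9]`

Both reactions share one skeleton and one event. A carbon-carbon double bond joins C6 and C3, each of these carbons bears an amino group, and C3 also carries the hydrogen H3. In the step under study H3 moves from C3 to the neighbouring C6: C3-H3 breaks and C6-H3 forms. The three atoms C3, H3 and C6 make up a ring of three at the transition state. In the product as drawn, C3 holds a formal negative charge beside a positively charged N9, and C6 is a saturated carbon. For the isopropenyl member the whole change reads `C=C(C)/[C:6](N)=[CH:3]/[NH2:9]>>C=C(C)[CH:6](N)[C-:3]=[NH2+:9]`, and for the diazenyl (trans) member it reads `[H]/N=N/[C:6](N)=[CH:3]/[NH2:9]>>[H]/N=N/[CH:6](N)[C-:3]=[NH2+:9]`.

The one thing that varies is the remaining group on C6. It is an isopropenyl group in `C=C(C)/[C:6](N)=[CH:3]/[NH2:9]` and a trans diazenyl group in `[H]/N=N/[C:6](N)=[CH:3]/[NH2:9]`. The varied group sits directly on the atom that receives the hydrogen, and one bond away from the atom that gives it up. How high is the barrier in each case? How does the transition state respond at C6, at C3 and at H3? Where does the step end?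

Energies need a convention: what follows is electronic energy at ωB97M-V/def2-TZVP on geometries from B3LYP-D3(BJ)/def2-SVP in the gas phase wherever nothing else is named, with each barrier counted from the minimum at the reactant end of the path. The calculation finds that going from the diazenyl (trans) member to the isopropenyl member lowers the barrier in electronic energy above the minimum at the reactant end of the path at ωB97M-V/def2-TZVP//B3LYP-D3(BJ)/def2-SVP in the gas phase by 6.2 kcal/mol, from 63.7 kcal/mol to 57.5 kcal/mol.

The transition states come next, and a second convention is needed: by bond order is meant the Wiberg bond order in the IAO basis, by charge the IAO charge, at B3LYP-D3(BJ)/def2-SVP. The varied group stands on C6. The bond to ask about at that atom is C6-H3, along with the migrating hydrogen itself; the calculation finds that the two members are about the same in the share of its change in bond order that C6-H3 has made and the charge on H3, all at the transition state. As for the charge on the receiving carbon, the calculation gives that the charge on C6 at the transition state of the diazenyl (trans) member, 0.13 e, is more positive than that at the transition state of the isopropenyl member, 0.06 e. The other bond of the three-membered ring is C3-H3. According to the calculation, C3-H3 has made 56% of its change in bond order at the transition state of the isopropenyl member, while C3-H3 has made 61% of its change in bond order at the transition state of the diazenyl (trans) member. On the position of the saddle point along the path, the calculation finds that the transition state is central in both members. At the far end of the step, the calculation gives that the reaction energy in electronic energy between the minima at the two ends of the path at ωB97M-V/def2-TZVP//B3LYP-D3(BJ)/def2-SVP in the gas phase for the isopropenyl member, 34.7 kcal/mol, is lower than that for the diazenyl (trans) member, 39.7 kcal/mol.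

The atom still to be examined is C3, the carbon that releases H3 and is drawn as an anionic centre in the product. For it the calculation finds that the charge on C3 at the transition state of the isopropenyl member, -0.25 e, is more negative than that at the transition state of the diazenyl (trans) member, -0.20 e. Which charge on C3 goes with which barrier in this pair? In this pair the lower barrier in electronic energy above the minimum at the reactant end of the path at ωB97M-V/def2-TZVP//B3LYP-D3(BJ)/def2-SVP in the gas phase goes with the more negative charge on C3 at the transition state.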